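What becomes of the isoxazole ring in this step, and what barrier comes with it?

Start with the groups on the reacting atoms in `C[c:3]1[n:5]o[c:7](CO)[cH:4]1>>C[C:3]1=[CH:4][C:7]2(CO)O[N:5]12`: C3 carries a methyl group, C7 carries a hydroxymethyl group, and C4, the ring carbon between them, carries one hydrogen. In this step a carbon-nitrogen bond forms, an aromatic carbon-carbon bond becomes a double bond, an aromatic carbon-carbon bond becomes a single bond, an aromatic carbon-nitrogen bond becomes a single bond, an aromatic carbon-oxygen bond becomes a single bond and an aromatic nitrogen-oxygen bond becomes a single bond; the steps of its class, steps that start from one molecule, taken from two public data sets and computed anew, all share this pattern of bonds between the same elements. In the steps of one class the same bonds change and the same ones share an atom; the members have at most 10 non-hydrogen atoms.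

Now to your molecule. The reactant is one aromatic five-membered ring, an isoxazole, with C3 bonded to N5, C7 bonded to the ring oxygen, and N5 and that oxygen bonded to each other. C7 and N5 both touch the oxygen and have no bond between them as drawn. In the step, C7-N5 forms. C7-C4 drops to a single bond, C3-N5 drops to a single bond, and C3-C4 rises to a double bond. The product is a bicycle: a three-membered ring of C7, N5 and the oxygen shares the new bond with a four-membered ring of C3, C4, C7 and N5. C7 now bears the hydroxymethyl group and three ring bonds, to C4, N5 and oxygen. N5 bears three ring bonds and no hydrogen, and C3 bears the methyl group on the new double bond.

On geometries from B3LYP-D3(BJ)/def2-SVP throughout: electronic energies in the gas phase, with barriers from the minimum at the reactant end of the path. From B3LYP-D3(BJ)/def2-SVP to ωB97M-V/def2-TZVP this step's barrier goes from 93.9 kcal/mol to 90.5 kcal/mol: by -3.4 kcal/mol. In its class, 33 steps computed alike, the same change comes to -3.3 kcal/mol in the median and to between -4.0 kcal/mol and -2.8 kcal/mol in eight of ten: this step lies inside that span. What to allow for on a next step of this class computed alike: 0.7 kcal/mol around the barrier at B3LYP-D3(BJ)/def2-SVP with the class's median added, as in eight of ten or more of these steps. On this step itself the barrier at B3LYP-D3(BJ)/def2-SVP lies 3.4 kcal/mol from the one at ωB97M-V/def2-TZVP; the median added brings it to 90.6 kcal/mol, 0.1 kcal/mol away: within the allowance. The 33 steps counted include this step.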